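`C[C:5](c1ccccc1)=[CH2:8].FC(F)(F)[C:1](=[O:9])[O:6][OH:7]>>C[C@:5]1(c2ccccc2)[CH2:8][O:7]1.FC(F)(F)[C:1]([OH:9])=[O:6]`

`C[C:5](c1ccc([N+](=O)[O-])cc1)=[CH2:8].FC(F)(F)[C:1](=[O:9])[O:6][OH:7]>>C[C@:5]1(c2ccc([N+](=O)[O-])cc2)[CH2:8][O:7]1.FC(F)(F)[C:1]([OH:9])=[O:6]`

Read from left to right, both reactions drawn here are of one class: each is an epoxidation of an alkene by a peracid (the Prilezhaev reaction).

The two structures differ at one place: the phenyl member carries a phenyl group on C5, and the 4-nitrophenyl member carries on that atom a benzene ring with a nitro group on the ring carbon opposite the one attached to C5. C5 gains a bond in the reaction, so the varied group stands on a reacting atom, and the nitro group itself stands across the ring from that atom. In both members the alkene has its double bond between C5, which also bears a methyl group, and C8, a methylene end. The oxidant in both is trifluoroperacetic acid: the carbonyl carbon C1 bears a trifluoromethyl group, is double-bonded to O9 and single-bonded to O6, and O6 is joined to O7, which bears H7. C8-O7 forms and C5-O7 forms. O7-O6 breaks and O7-H7 breaks, and H7-O9 forms. C8-C5 drops to a single bond, C1-O9 drops to a single bond, and O6-C1 rises to a double bond. Each member gives an epoxide, a three-membered ring of two carbons and one oxygen, with the methyl group and the aromatic ring on one ring carbon. The other product in both is trifluoroacetic acid.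

A gap is called only where it is larger than 1.0 kcal/mol; electronic energy and the gas phase apply to every barrier here; the geometries come from B3LYP-D3(BJ)/def2-SVP for both levels; the zero of both barriers is the separated molecules. At M06-2X/def2-TZVP, the phenyl member has a barrier of 18.4 kcal/mol and the 4-nitrophenyl member one of 21.5 kcal/mol; the gap is 3.1 kcal/mol, and the lower barrier is the phenyl member's. For the phenyl member the barrier at ωB97M-V/def2-TZVP is 15.0 kcal/mol, for the 4-nitrophenyl member it is 17.6 kcal/mol; the phenyl member's is the lower by 2.6 kcal/mol. The phenyl member's barrier moves by -3.4 kcal/mol from M06-2X/def2-TZVP to ωB97M-V/def2-TZVP, the 4-nitrophenyl member's by -3.9 kcal/mol: the gap (the 4-nitrophenyl member's barrier less the phenyl member's) goes from +3.1 kcal/mol to +2.6 kcal/mol and so moves by 0.5 kcal/mol. With 570 pairs of 412 reactions of this class counted, the same change of level moves a barrier by 4.1 kcal/mol in the median and a pair's gap by 0.2 kcal/mol, sizes without sign; eight of ten gaps move by 0.5 kcal/mol or less; where the gap is called at M06-2X/def2-TZVP, in 443 pairs, the order holds at ωB97M-V/def2-TZVP in 422, turns in none and is too close to call in 21; the count takes in this pair too. When a further pair of the class is taken up, the gap at ωB97M-V/def2-TZVP is estimated as the gap at M06-2X/def2-TZVP, plus or minus 0.5 kcal/mol in eight cases of ten; against a gap's 0.2 kcal/mol, a barrier's own median move is 4.1 kcal/mol: twice as much or more; none of these numbers says how accurate either level is. With 0.5 kcal/mol, the move of this pair's gap lies within the allowance of 0.5 kcal/mol; the pair's order holds: the phenyl member has the lower barrier at M06-2X/def2-TZVP and at ωB97M-V/def2-TZVP.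

How often such an estimate holds was counted on some computed cases of the class; for further cases it may hold less often.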